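`C[Si](C)(C)[N:5]=[N+:4]=[N-:1].CNC(=O)[CH:9]=[CH2:7]`

The trimethylsilyl group sits on N5 at one end of the azide, N1 stands bare at the other end, and the methylamide carbonyl sits on C9 of the alkene, whose other carbon, C7, is a methylene end: `C[Si](C)(C)[N:5]=[N+:4]=[N-:1].CNC(=O)[CH:9]=[CH2:7]>>CNC(=O)[C@@H:9]1[N:1]=[N:4][N:5]([Si](C)(C)C)[CH2:7]1`.

The step drawn here, read from left to right, is a 1,3-dipolar cycloaddition of an azide to an alkene.

Which bonds must change on the way to the product? Two bonds form: N5-C7 joins the silicon-bearing nitrogen to the methylene end, and N1-C9 joins the terminal nitrogen to the carbon that bears the amide. As drawn, C7-C9 drops to a single bond, and N5-N4 drops to a single bond too. The product is a ring of five atoms, with the silicon group still on N5 and the amide still on C9.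

Where does the geometry come from? The saddle point and the minima on both sides were optimised at B3LYP-D3(BJ)/def2-SVP in the gas phase. At the saddle point the reacting atoms form a ring of five atoms, and the carbonyl group on C9 is s-cis, its oxygen on the same side of its bond to C9 as the double bond C7-C9. Each other level here is a single point on those geometries.

What does each level make of the barrier of this step? The setting, unless another is named: electronic energy, B3LYP-D3(BJ)/def2-SVP, the gas phase, with a barrier measured from the separated molecules. The dispersion term comes up for question next. At B3LYP-D3(BJ)/def2-SVP, in electronic energy, the D3(BJ) dispersion term lowers the barrier, counted from the separated molecules, by 8.6 kcal/mol.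

What of the two levels that differ in both functional and basis set? With B3LYP-D3(BJ)/def2-SVP as the reference, M06-2X/6-31G(d)//B3LYP-D3(BJ)/def2-SVP gives a barrier, counted from the separated molecules, that is 2.5 kcal/mol higher, in electronic energy in the gas phase. The same reference serves for the last level. With B3LYP-D3(BJ)/def2-SVP as the reference, ωB97X-D/6-311+G(d,p)//B3LYP-D3(BJ)/def2-SVP gives a barrier, counted from the separated molecules, that is 5.5 kcal/mol higher, in electronic energy in the gas phase.

How high does the barrier stand at each of them? In the calculation, level after level on the same structures (the saddle point and the minima on both sides, from B3LYP-D3(BJ)/def2-SVP), the barrier in electronic energy above the separated molecules in the gas phase reads 11.2 kcal/mol at B3LYP-D3(BJ)/def2-SVP, 19.8 kcal/mol at B3LYP/def2-SVP, 13.7 kcal/mol at M06-2X/6-31G(d) and 16.7 kcal/mol at ωB97X-D/6-311+G(d,p).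

And the energy between the two sides of the reaction? The calculation gives a reaction energy that comes to -24.2 kcal/mol between the separate, relaxed molecules of the two sides, in electronic energy at B3LYP-D3(BJ)/def2-SVP in the gas phase. Next in the same order comes a reaction energy that comes to -17.2 kcal/mol between the separate, relaxed molecules of the two sides, in electronic energy at B3LYP/def2-SVP//B3LYP-D3(BJ)/def2-SVP in the gas phase. The third entry is a reaction energy that comes to -31.2 kcal/mol between the separate, relaxed molecules of the two sides, in electronic energy at M06-2X/6-31G(d)//B3LYP-D3(BJ)/def2-SVP in the gas phase. The last entry is a reaction energy that comes to -27.6 kcal/mol between the separate, relaxed molecules of the two sides, in electronic energy at ωB97X-D/6-311+G(d,p)//B3LYP-D3(BJ)/def2-SVP in the gas phase.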